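The bonds to make and to break, named by atom label, all come off this drawing: `C1CC1[C:5]([CH:3]=[CH2:1])=[O:8].C1[CH:2]=[CH:4]1>>C1CC1[C:5]1=[CH:3][CH2:1][C@@H:2]2C[C@@H:4]2[O:8]1`. The step drawn here, read from left to right, is a hetero-Diels-Alder reaction of a heterodiene with an alkene.

On the left stand two molecules. One is a ketone: C5 is the carbonyl carbon, double-bonded to O8, and it carries a cyclopropyl ring on one side and a vinyl group on the other, with C3 as the vinyl carbon next to the carbonyl and C1 as the methylene end. The four atoms O8, C5, C3 and C1 make up the heterodiene. The other molecule is cyclopropene, a three-membered ring of C2, C4 and one methylene carbon, with the double bond between C2 and C4, each of which bears one hydrogen. Two new bonds are needed: C1-C2 forms at the carbon end of the heterodiene, and O8-C4 forms at the oxygen end. C1-C3 drops to a single bond. C5-O8 drops to a single bond. C2-C4 drops to a single bond. C3-C5 rises to a double bond. The right side is one molecule, built on a six-membered ring of O8, C5, C3, C1, C2 and C4. O8, C5 and C3 make an enol ether unit in that ring. C2 and C4 are drawn as stereocentres, and their shared bond is also a side of a three-membered ring closed by the methylene carbon.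

Only the level of the energy changes: the geometries are those of B3LYP-D3(BJ)/def2-SVP; reaction energies are differences between the separate, relaxed molecules of the two sides; the comparison is of electronic energies in the gas phase. From B3LYP/def2-SVP to B3LYP-D3(BJ)/def2-SVP this step's reaction energy goes from -48.7 kcal/mol to -54.5 kcal/mol; that is a shift of -5.8 kcal/mol. Within the class, over 174 counted steps, the median shift is -6.8 kcal/mol, with eight of ten between -8.8 kcal/mol and -5.6 kcal/mol; this step, one of those counted, lies inside that span. As to a further step of the class, take 6.8 kcal/mol off its reaction energy at B3LYP/def2-SVP to estimate the one at B3LYP-D3(BJ)/def2-SVP, allowing 2.0 kcal/mol, that span's farthest reach from its median; what the margin covers is the shift's spread among the counted steps, not the error of either level. Worked on this step, -48.7 kcal/mol less 6.8 kcal/mol makes -55.5 kcal/mol, where B3LYP-D3(BJ)/def2-SVP gives -54.5 kcal/mol, 1.0 kcal/mol away, inside the margin.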